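`CC(=O)[C:8](C)=[N+:5]=[N-:9].c1cc([C:3]#[CH:1])ccn1>>CC(=O)[C@:8]1(C)[N:5]=[N:9][C:3](c2ccncc2)=[CH:1]1`

`CC(=O)[C:8](C)=[N+:5]=[N-:9].FC(F)[C:3]#[CH:1]>>CC(=O)[C@:8]1(C)[N:5]=[N:9][C:3](C(F)F)=[CH:1]1`

Read from left to right, both reactions drawn here are of one class: each is a 1,3-dipolar cycloaddition of a diazo compound to an alkyne.

The single change between the two structures is the group on C3. The 4-pyridyl member carries a pyridine ring there, joined through the carbon opposite the ring nitrogen, and the difluoromethyl member carries a carbon with two fluorines and one hydrogen. Everything else is shared. The diazo compound is the same molecule in both reactions: C8 bears a methyl group and an acetyl group and starts the chain C8, N5, N9, with a formal plus charge on N5 and a formal minus charge on N9. The alkyne is terminal: C1 carries a hydrogen, and C3, at the other end of the triple bond, carries the varied group.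

Two bonds form in each reaction, C8-C1 and N9-C3. No bond is drawn as breaking outright: C8-N5 drops to a single bond, and C1-C3 goes from a triple to a double bond. The varied group thus sits directly on C3, an atom that gains a bond, and one atom away from C1, the other alkyne carbon that gains a bond.

Each product is a five-membered ring of C8, N5, N9, C3 and C1, with a double bond between N5 and N9. C8 is now a ring carbon with four single bonds, to N5, C1 and its methyl and acetyl groups.

The two barriers have the same kind of zero: the separated molecules; each structure is the one optimised at B3LYP-D3(BJ)/def2-SVP, whatever the level of its energy; all barriers here are electronic energies in the gas phase; gaps of 1.0 kcal/mol or less are left uncalled.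

At M06-2X/def2-TZVP the calculation gives 17.6 kcal/mol for the 4-pyridyl member and 14.9 kcal/mol for the difluoromethyl member; the gap is 2.7 kcal/mol, and the lower barrier is the difluoromethyl member's.

The barriers at ωB97M-V/def2-TZVP are 15.5 kcal/mol for the 4-pyridyl member and 13.1 kcal/mol for the difluoromethyl member, a gap of 2.4 kcal/mol with the difluoromethyl member as the lower.

The 4-pyridyl member's barrier moves by -2.1 kcal/mol from M06-2X/def2-TZVP to ωB97M-V/def2-TZVP, the difluoromethyl member's by -1.8 kcal/mol; taken as the difluoromethyl member's barrier less the 4-pyridyl member's, the gap is -2.7 kcal/mol at M06-2X/def2-TZVP and -2.4 kcal/mol at ωB97M-V/def2-TZVP, a move of 0.3 kcal/mol.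

Among 412 counted pairs that 386 reactions of the class form, by size, the median move is 1.7 kcal/mol for a barrier and 0.2 kcal/mol for a gap, and eight gaps of ten move by 0.5 kcal/mol or less; the order that is called at M06-2X/def2-TZVP, in 314 pairs, stands at ωB97M-V/def2-TZVP in 297, is turned round in none and is too close to call in 17; this pair is among those counted.

With a further pair of the class in view, carry the gap over from M06-2X/def2-TZVP to ωB97M-V/def2-TZVP unchanged and allow 0.5 kcal/mol, which covers eight cases of ten; a single barrier is another matter: its median move, 1.7 kcal/mol, is at least twice the gap's, 0.2 kcal/mol; the 0.5 kcal/mol comes from the spread of the gaps' moves and says nothing of the error of either level.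

This pair's gap moves by 0.3 kcal/mol, within the allowance of 0.5 kcal/mol; the order of the two holds, with the difluoromethyl member the lower at M06-2X/def2-TZVP as at ωB97M-V/def2-TZVP.

How often such an estimate holds was counted on some computed cases of the class; for further cases it may hold less often.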